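`C[C:2]([O:9][C@@H:4](c1ccco1)[CH:8]=[CH2:3])=[CH2:7]>>C[C:2](=[O:9])[CH2:7][CH2:3]/[CH:8]=[CH:4]\c1ccco1`

`CCO[C@H:4]([CH:8]=[CH2:3])[O:9][C:2](C)=[CH2:7]>>CCO/[CH:4]=[CH:8]\[CH2:3][CH2:7][C:2](C)=[O:9]`

One class holds both reactions shown: taken from left to right as drawn, either one is a Claisen-type [3,3]-sigmatropic rearrangement of an allyl vinyl or allyl aryl ether, sulfide or amine.

Both reactions share one core of labelled atoms. On the left-hand side of the 2-furyl member and of the ethoxy member alike, O9 bridges two carbons. One is C2, which bears a methyl group and a double bond to the methylene end C7. The other is C4, which bears a hydrogen and C8, and C8 has a double bond to the methylene end C3. On the right-hand side of each stands an open-chain ketone: C2 holds the methyl group and a double bond to O9, C7 and C3 are two methylene links between C2 and C8, and C8 has a double bond to C4. In both reactions C7-C3 forms as a new bond and O9-C4 breaks. C2-O9 rises to a double bond, as does C4-C8, while C7-C2 and C8-C3 each drop to a single bond. One group is changed. In the 2-furyl member, C4 carries a furan ring through a ring carbon; in the ethoxy member, C4 carries the oxygen of an ethoxy group. On both sides of the arrow the group sits directly on C4, an atom whose bonds change.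

The four reaction energies are computed at B3LYP-D3(BJ)/def2-SVP for the gas phase; right-hand side less left-hand side, taken between the reactant and the product, each at its lowest located minimum: that is either member's reaction energy; lower means further towards the negative; at 1.0 kcal/mol or less apart, two reaction energies are too close to call; neither kind of energy has structures of its own: structures and harmonic frequencies are those of B3LYP-D3(BJ)/def2-SVP; the zero-point-corrected energy of a molecule is its electronic energy together with what its harmonic vibrations hold at absolute zero.

The 2-furyl member has a reaction energy of -27.0 kcal/mol in electronic energy, the ethoxy member one of -19.0 kcal/mol; the difference comes to 8.0 kcal/mol, and the lower value belongs to the 2-furyl member.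

In the zero-point-corrected energy, -26.4 kcal/mol is computed as the reaction energy of the 2-furyl member, -18.3 kcal/mol as that of the ethoxy member: the 2-furyl member is lower in reaction energy by 8.1 kcal/mol.

Subtracting the 2-furyl member's reaction energy from the ethoxy member's gives the energy of a formal exchange: the ethoxy member's reaction forwards, the 2-furyl member's backwards.

The 2-furyl member's reaction energy shifts by +0.6 kcal/mol between electronic energy and the zero-point-corrected energy; the ethoxy member's shifts by +0.7 kcal/mol; with its sign, the difference is +8.0 kcal/mol before and +8.1 kcal/mol after the change, 0.1 kcal/mol apart.

Within the class (1,477 counted pairs from 1,515 reactions), a pair's difference changes by a median of 0.2 kcal/mol, against 0.4 kcal/mol for a reaction energy alone, both as sizes; in eight pairs out of ten the change is 0.4 kcal/mol or less; a lower member is named in electronic energy in 1,083 pairs; in the zero-point-corrected energy that member stays lower in 1,047, gives way in none, and the call is too close in 36; this pair was itself counted.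

On a further pair from this class, the difference in electronic energy is kept as the estimate in the zero-point-corrected energy, with 0.4 kcal/mol either way covering eight cases out of ten; of the 1,083 ranked pairs the ranking survives in 1,047; one reaction energy alone shifts by 0.4 kcal/mol in the median, at least double the 0.2 kcal/mol of a difference; the counts compare one setting with the other and give no verdict on the harmonic treatment.

This pair's own difference changes by 0.1 kcal/mol between the two settings, within the rule's 0.4 kcal/mol; the ranking is the same both times: the 2-furyl member lies lower in electronic energy and in the zero-point-corrected energy.

How often such an estimate holds was counted on some computed cases of the class; for further cases it may hold less often.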